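On the pyrone `O=c1o[cH:5][cH:8][cH:4][cH:9]1`, the reacting carbon C9 stands next to the ring carbonyl carbon and bears one hydrogen, while the reacting carbon C5 stands next to the ring oxygen and also bears one hydrogen. On the alkene `CS(=O)(=O)[C:3](C)=[CH2:1]`, C3 carries a methyl group and a methylsulfonyl group, and C1 is a methylene end. The whole step as drawn is `O=c1o[cH:5][cH:8][cH:4][cH:9]1.CS(=O)(=O)[C:3](C)=[CH2:1]>>CS(=O)(=O)[C@:3]1(C)[C@H:9]2C(=O)O[C@H:5]([CH:8]=[CH:4]2)[CH2:1]1`. The step drawn here, read from left to right, is a Diels-Alder reaction of a 2-pyrone with an alkene. The product `CS(=O)(=O)[C@:3]1(C)[C@H:9]2C(=O)O[C@H:5]([CH:8]=[CH:4]2)[CH2:1]1` is a single bicyclic lactone. Two bonds form: C9-C3 joins the alkene carbon bearing the two groups to the ring carbon next to the carbonyl, and C5-C1 joins the methylene end to the ring carbon next to the ring oxygen. No bond between two atoms is gone on the product side. The C3-C1 bond drops to a single bond. In the former pyrone ring, C9-C4 and C8-C5 each drop to a single bond, and C4-C8 rises to a double bond, the one carbon-carbon double bond of the product. A new six-membered carbocycle runs through C9, C4, C8, C5, C1 and C3. The product is drawn with stereocentres at C3, C9 and C5. Both levels are run on one set of geometries, from B3LYP-D3(BJ)/def2-SVP; the energies are electronic, in the gas phase; each reaction energy is taken between the separate, relaxed molecules of the two sides. The reaction energy of this step is -15.7 kcal/mol at B3LYP/def2-SVP, -28.1 kcal/mol at B3LYP-D3(BJ)/def2-SVP; that is a shift of -12.4 kcal/mol. Over 317 counted steps of this class, shifts run from -12.2 kcal/mol to -8.8 kcal/mol in eight cases of ten, with a median of -10.4 kcal/mol; this step is among those counted and lies under that span. For a further step in this class, take 10.4 kcal/mol off the value at B3LYP/def2-SVP, and the result estimates that step's reaction energy at B3LYP-D3(BJ)/def2-SVP, allowing 1.8 kcal/mol, as far as that span reaches from the median; such a margin covers the move from one level to the other and says nothing of the error left at the second. Applied to this step, the rule turns -15.7 kcal/mol into -26.1 kcal/mol (less 10.4 kcal/mol); the calculation at B3LYP-D3(BJ)/def2-SVP has -28.1 kcal/mol; the two values lie 2.0 kcal/mol apart, outside the margin.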